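Start with the two partners as drawn, `C/[N+:8]([CH2-:2])=[CH:6]/c1ccc(F)cc1` and `Br[C:9]#[CH:7]`, and look at what sits on each reacting atom. In the nitrogen partner, N8 carries a methyl group and the formal positive charge. One of its neighbours, C2, is a bare methylene end with the formal negative charge. The other, C6, carries one hydrogen and a fluorophenyl group. In the alkyne, C9 bears the bromine, C7 bears a hydrogen, and a triple bond joins them. You can sort these four carbons at a glance: C6 and C9 carry a group, while C2 and C7 carry only hydrogens. That sorting gives the two paths their names.

What has to happen? Each end of the C2, N8, C6 unit must find one carbon of the triple bond, and whichever way this goes, the product holds a five-membered ring with one nitrogen. So how many ways are there? Two. On the substituted carbon at substituted carbon path, C6-C9 and C2-C7 form, as drawn in `C/[N+:8]([CH2-:2])=[CH:6]/c1ccc(F)cc1.Br[C:9]#[CH:7]>>C[N:8]1[CH2:2][CH:7]=[C:9](Br)[C@H:6]1c1ccc(F)cc1`. The bromine ends up on the ring carbon beside the aryl-bearing carbon, in `C[N:8]1[CH2:2][CH:7]=[C:9](Br)[C@H:6]1c1ccc(F)cc1`. On the substituted carbon at unsubstituted carbon path, C6-C7 and C2-C9 form, as drawn in `C/[N+:8]([CH2-:2])=[CH:6]/c1ccc(F)cc1.Br[C:9]#[CH:7]>>C[N:8]1[CH2:2][C:9](Br)=[CH:7][C@@H:6]1c1ccc(F)cc1`. Here the bromine ends up on the ring carbon beside the methylene carbon, in `C[N:8]1[CH2:2][C:9](Br)=[CH:7][C@@H:6]1c1ccc(F)cc1`. On both paths, C6-N8 drops to a single bond and C7-C9 drops to a double bond.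

Which pairing would you bet on from the structures alone? The forecaster reasoned that the fluorophenyl group would draw electron density away from C6 and leave C2 as the stronger nucleophilic end. It reasoned that the bromine would make C9 the electrophilic carbon and C7 the comparatively electron-rich one. The forecaster expected that C2 would seek out C9. The forecaster judged that bromine and aryl on neighbouring ring atoms would be an uncomfortable arrangement. The forecaster expected that the substituted carbon at unsubstituted carbon path would have the lower barrier.

Energies are given in electronic energy at ωB97M-V/def2-TZVP//B3LYP-D3(BJ)/def2-SVP in the gas phase, unless something else is named, and a barrier is counted from the separated molecules. The blind forecast that the substituted carbon at unsubstituted carbon path would have the lower barrier does not hold: the barrier in electronic energy above the separated molecules at ωB97M-V/def2-TZVP//B3LYP-D3(BJ)/def2-SVP in the gas phase on the substituted carbon at substituted carbon path, 0.4 kcal/mol, and that on the substituted carbon at unsubstituted carbon path, 0.5 kcal/mol, are about the same.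

Now walk up to each saddle point, where the reacting atoms form a ring of five atoms. Charges are IAO charges and bond orders are Wiberg bond orders in the IAO basis, at B3LYP-D3(BJ)/def2-SVP. What do the two forming bonds look like on each path? C2-C7 at the transition state of the substituted carbon at substituted carbon path, 2.53 Å, is shorter than C6-C9, 2.59 Å. C6-C7 at the transition state of the substituted carbon at unsubstituted carbon path, 2.64 Å, is longer than C2-C9, 2.46 Å.

How far have those bonds come? At the transition state of the substituted carbon at substituted carbon path, C2-C7 and C6-C9 are about equally far along, and C2-C9 and C6-C7 are about equally far along at the transition state of the substituted carbon at unsubstituted carbon path. And where on the way from partners to ring do these saddle points stand? The transition state is early in both paths.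

Now set the two barriers side by side. The barrier in electronic energy above the separated molecules at ωB97M-V/def2-TZVP//B3LYP-D3(BJ)/def2-SVP in the gas phase of the substituted carbon at unsubstituted carbon path and that of the substituted carbon at substituted carbon path lie 0.1 kcal/mol apart, which counts as about the same. The substituted carbon at substituted carbon path and the substituted carbon at unsubstituted carbon path lie too close to name a winner.

What about the two ends of the nitrogen partner, the atoms you sorted at the start? The two paths are about the same in the charge on C6 and the charge on C2, all at the transition state.

Next, look at the two ring products. The reaction energy in electronic energy between the separate, relaxed molecules of the two sides at ωB97M-V/def2-TZVP//B3LYP-D3(BJ)/def2-SVP in the gas phase on the substituted carbon at substituted carbon path, -93.6 kcal/mol, and that on the substituted carbon at unsubstituted carbon path, -93.1 kcal/mol, are about the same.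

And what does the method that optimised the geometries give for the barriers? The barrier in electronic energy above the separated molecules at B3LYP-D3(BJ)/def2-SVP in the gas phase on the substituted carbon at substituted carbon path, -2.0 kcal/mol, and that on the substituted carbon at unsubstituted carbon path, -1.6 kcal/mol, are about the same.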